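Student: How high is the barrier for `COc1ccc([NH2+:3][BH3-:4])cc1.[CH2:5]=[O:6]>>COc1ccc([NH:3][BH2:4])cc1.[CH3:5][OH:6]`, and what does its transition state look like?

Tutor: On seeing the structures, the forecaster thought that the carbonyl group of `[CH2:5]=[O:6]` would be an excellent acceptor with a strongly polarised carbon-oxygen bond. Let us follow that thinking and then see where the calculation lands. The step drawn here, read from left to right, is a transfer of two hydrogens from an amine borane to a carbonyl group. Partner A is `[BH3-:4][NH2+:3]c1ccc(OC)cc1`, which bears N3, B4, H4 and H3, and partner B is `[CH2:5]=[O:6]`, which bears C5 and O6.

Read the drawing with me before any number comes in. N3 carries the aryl ring, B4 and two hydrogens, and H3 is one of those two. B4 carries three hydrogens, and H4 is one of them. The aryl ring bears a methoxy group para to N3. On the right-hand side N3 keeps one hydrogen and B4 keeps two, so B4-H4 and H3-N3 must break. H4-C5 and H3-O6 form, and C5-O6 drops to a single bond.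

Now back to the forecast. The forecaster reasoned that the aryl group would pull electron density away from N3 and that the hydrogens on boron would be somewhat less hydridic, which should raise the barrier. The para methoxy group was expected to push density back into the ring and partly offset that withdrawal. The forecaster also reasoned that the conversion of a carbonyl group into an alcohol would be exothermic, so the transition state should not be late. For the geometry, the forecaster pictured the bond from boron to H4 as long and soft, so B4-H4 should be stretched noticeably. H3-N3 should stretch less, with the proton still largely on nitrogen. The forecaster concluded that the transition state would be central, neither very early nor late.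

Let us turn to the calculation, starting where H4 sits on boron. The optimised path has a B4-H4 distance of 1.22 Å at the reactant end of the path and a B4-H4 distance of 1.36 Å at the transition state. The forecast of 1.40 Å for B4-H4 is 0.04 Å longer than the calculated value and counts as a hit. On nitrogen, the same two points of the path show an H3-N3 distance of 1.03 Å at the reactant end of the path and an H3-N3 distance of 1.12 Å at the transition state. The forecast of 1.15 Å for H3-N3 is 0.03 Å longer than the calculated value and counts as a hit. At the carbonyl carbon the computed path has an H4-C5 distance of 1.41 Å and then an H4-C5 distance of 1.11 Å at the product end of the path. At the carbonyl oxygen the same pair of points gives an H3-O6 distance of 1.41 Å at the transition state and then an H3-O6 distance of 0.97 Å at the product end of the path.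

Lengths alone leave your question about the height open, so we need energies. Energies are given in electronic energy at ωB97M-V/def2-TZVP//B3LYP-D3(BJ)/def2-SVP in the gas phase, unless something else is named, and a barrier is counted from the separated molecules. Between the two ends of the step lies a reaction energy of -30.0 kcal/mol in electronic energy between the separate, relaxed molecules of the two sides at ωB97M-V/def2-TZVP//B3LYP-D3(BJ)/def2-SVP in the gas phase. Next comes the price of reshaping the two partners, and the electronic distortion energy of partner B at B3LYP-D3(BJ)/def2-SVP in the gas phase, 11.4 kcal/mol, is smaller than that of partner A, 16.8 kcal/mol. Against that price stands an electronic interaction energy of -34.1 kcal/mol between the two distorted partners at the transition state at B3LYP-D3(BJ)/def2-SVP in the gas phase. The height you asked about comes out as an 11.1 kcal/mol barrier in electronic energy above the complex of the two partners at ωB97M-V/def2-TZVP//B3LYP-D3(BJ)/def2-SVP in the gas phase. The same saddle point also stands at a 1.5 kcal/mol barrier in electronic energy above the separated molecules at ωB97M-V/def2-TZVP//B3LYP-D3(BJ)/def2-SVP in the gas phase. The blind forecast of 14.0 kcal/mol for the barrier in electronic energy above the separated molecules at ωB97M-V/def2-TZVP//B3LYP-D3(BJ)/def2-SVP in the gas phase lies 12.5 kcal/mol over the calculated value.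

That leaves your second question, and for it we look at the bonds themselves and at the electrons. Here by bond order is meant the Wiberg bond order in the IAO basis, by charge the IAO charge, at B3LYP-D3(BJ)/def2-SVP. Charge moves between the partners: partner A has given up 0.27 e of charge at the transition state, and partner B has taken up 0.27 e of charge at the transition state. On the carbonyl oxygen the path carries O6 with a charge of -0.36 e at the reactant end of the path and O6 with a charge of -0.54 e at the transition state. Beside that charge flow, the gap from the HOMO of partner B to the LUMO of partner A at B3LYP-D3(BJ)/def2-SVP, 6.6 eV, is larger than the gap from the HOMO of partner A to the LUMO of partner B at B3LYP-D3(BJ)/def2-SVP, 5.1 eV.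

The bonds that break show a B4-H4 bond order of 0.53 at the transition state and an H3-N3 bond order of 0.63. The bonds that form show an H4-C5 bond order of 0.41 and an H3-O6 bond order of 0.26. Between the heavy atoms stand a C5-O6 bond order of 1.42 and a B4-N3 bond order of 0.88. B4-H4 has made 46% of its change in bond order, and H4-C5 has made 43% of its change in bond order. H3-N3 has made 24% of its change in bond order, and H3-O6 has made 24% of its change in bond order. Along the path the bonds change in one stage. The four forming and breaking bonds have made 34% of their change in bond order on average at the transition state. As for the look of the transition state, the blind forecast that the transition state would be central does not hold: the saddle point is early.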